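`C[C:5](=[CH2:6])[C:7](F)=[CH2:1].FC[CH:2]=[O:8]`

How much does the barrier of this step differ if I keep the saddle point and change the level of theory?

The bonds change in a ring of six atoms at the saddle point, C1, C7, C5, C6, O8 and C2, in this step: `C[C:5](=[CH2:6])[C:7](F)=[CH2:1].FC[CH:2]=[O:8]>>C[C:5]1=[C:7](F)[CH2:1][C@H:2](CF)[O:8][CH2:6]1`. The step drawn here, read from left to right, is a hetero-Diels-Alder reaction of a diene with a heterodienophile. Let us read the drawing slowly. C1 and C6 are the two methylene ends of the diene, with the fluorine on C7 and the methyl group on C5. C2 is the carbonyl carbon, carrying the fluoromethyl group, and O8 is its oxygen. So C1-C2 forms and C6-O8 forms, and these two new bonds close the product ring. C2-O8 drops to a single bond, C1-C7 drops to a single bond, C5-C6 drops to a single bond, and C7-C5 rises to a double bond. The saddle point has the exo shape.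

The saddle point and the minima on both sides were optimised at B3LYP-D3(BJ)/def2-SVP, and every other level is a single point on those geometries. What does each single point do to the barrier, and by how much? How high is the barrier at each level? And what becomes of the reaction energy?

For the energies, unless something else is named, barriers are counted from the separated molecules and given in electronic energy, in the gas phase, at B3LYP-D3(BJ)/def2-SVP. Take the levels one at a time, with the geometry's own level as the point of reference. Begin here: with B3LYP-D3(BJ)/def2-SVP as the reference, B3LYP/6-31G(d)//B3LYP-D3(BJ)/def2-SVP gives a barrier, counted from the separated molecules, that is 5.1 kcal/mol higher, in electronic energy in the gas phase. Next in line, with B3LYP-D3(BJ)/def2-SVP as the reference, B3LYP-D3(BJ)/6-31G(d)//B3LYP-D3(BJ)/def2-SVP moves the barrier, counted from the separated molecules, by no more than 0.9 kcal/mol, in electronic energy in the gas phase: the two values count as about the same. Then comes a level with another basis set: with B3LYP-D3(BJ)/def2-SVP as the reference, B3LYP-D3(BJ)/def2-TZVP//B3LYP-D3(BJ)/def2-SVP gives a barrier, counted from the separated molecules, that is 4.1 kcal/mol higher, in electronic energy in the gas phase. Staying on the same geometries, with B3LYP-D3(BJ)/def2-SVP as the reference, M06-2X/def2-TZVP//B3LYP-D3(BJ)/def2-SVP gives a barrier, counted from the separated molecules, that is 6.5 kcal/mol higher, in electronic energy in the gas phase. The series closes with one more single point: with B3LYP-D3(BJ)/def2-SVP as the reference, PBE0-D3(BJ)/def2-SVP//B3LYP-D3(BJ)/def2-SVP gives a barrier, counted from the separated molecules, that is 1.9 kcal/mol lower, in electronic energy in the gas phase.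

Those are the differences, and now come the barriers themselves, in the same order of levels, with the geometry's own level at the head. Level after level on the same structures (the saddle point and the minima on both sides, from B3LYP-D3(BJ)/def2-SVP), the barrier in electronic energy above the separated molecules in the gas phase reads 16.9 kcal/mol at B3LYP-D3(BJ)/def2-SVP, 22.0 kcal/mol at B3LYP/6-31G(d), 16.0 kcal/mol at B3LYP-D3(BJ)/6-31G(d), 21.0 kcal/mol at B3LYP-D3(BJ)/def2-TZVP, 23.4 kcal/mol at M06-2X/def2-TZVP and 15.0 kcal/mol at PBE0-D3(BJ)/def2-SVP.

Now the two ends of the path: the product `CC1=C(F)C[C@H](CF)OC1` against the separate molecules `C=C(C)C(=C)F` and `O=CCF`. The geometry's own level gives a reaction energy of -31.1 kcal/mol at B3LYP-D3(BJ)/def2-SVP in the gas phase, in electronic energy, between the separate, relaxed molecules of the two sides. The next two levels in the series give a reaction energy of -25.8 kcal/mol at B3LYP/6-31G(d)//B3LYP-D3(BJ)/def2-SVP in the gas phase, in electronic energy, between the separate, relaxed molecules of the two sides and a reaction energy of -30.9 kcal/mol at B3LYP-D3(BJ)/6-31G(d)//B3LYP-D3(BJ)/def2-SVP in the gas phase, in electronic energy, between the separate, relaxed molecules of the two sides. After them stand a reaction energy of -23.6 kcal/mol at B3LYP-D3(BJ)/def2-TZVP//B3LYP-D3(BJ)/def2-SVP in the gas phase, in electronic energy, between the separate, relaxed molecules of the two sides and a reaction energy of -31.1 kcal/mol at M06-2X/def2-TZVP//B3LYP-D3(BJ)/def2-SVP in the gas phase, in electronic energy, between the separate, relaxed molecules of the two sides. The series ends with a reaction energy of -39.7 kcal/mol at PBE0-D3(BJ)/def2-SVP//B3LYP-D3(BJ)/def2-SVP in the gas phase, in electronic energy, between the separate, relaxed molecules of the two sides.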